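The isopropoxy member: `[CH3:4][OH:1].CC(C)OC[CH:3]=[O:2]>>[CH2:4]=[O:1].CC(C)OC[CH2:3][OH:2]`

The 4-cyanophenyl member: `[CH3:4][OH:1].N#Cc1ccc(C[CH:3]=[O:2])cc1>>[CH2:4]=[O:1].N#Cc1ccc(C[CH2:3][OH:2])cc1`

The two reactions shown share their class: either one, taken from left to right as drawn, is an uncatalysed transfer of two hydrogens from an alcohol to a carbonyl group.

The single change between the two structures: the isopropoxy member has an isopropoxy group where the 4-cyanophenyl member has a 4-cyanophenyl group. Each group is bonded to the methylene carbon next to C3, on the aldehyde of the left-hand side and on the alcohol of the right-hand side alike. In the isopropoxy member, the ether oxygen of the group stands on that methylene carbon, two bonds from C3. In the 4-cyanophenyl member, a ring carbon stands there, also two bonds from C3, and the cyano group is on the ring carbon opposite it. The group is on none of the atoms whose bonds change. Left-hand side of each reaction: methanol, holding C4 and O1, and the aldehyde, holding C3 and O2. Right-hand side: formaldehyde, holding C4 and O1, and a primary alcohol, holding C3 and O2. That alcohol has two bonds the left-hand side lacks: H4-C3 and H1-O2. Gone are H4-C4 and O1-H1. C4-O1 rises to a double bond, and C3-O2 drops to a single bond.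

Two reaction energies within 1.0 kcal/mol of each other are too close to call; otherwise the more negative one is named as the lower; one definition serves both members: right-hand side less left-hand side, taken between the separate, relaxed molecules of the two sides; the structures of reactants and products were optimised once, in the gas phase, and both media use them; the four reaction energies are electronic energies, computed at B3LYP-D3(BJ)/def2-SVP.

In the gas phase, 0.4 kcal/mol is computed as the reaction energy of the isopropoxy member, 2.6 kcal/mol as that of the 4-cyanophenyl member; the difference comes to 2.2 kcal/mol, and the lower value belongs to the isopropoxy member.

The isopropoxy member's reaction energy in a conductor-like polarizable continuum model of toluene amounts to 1.2 kcal/mol, the 4-cyanophenyl member's to 3.5 kcal/mol; the two differ by 2.3 kcal/mol, with the isopropoxy member the lower.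

The difference, the 4-cyanophenyl member's reaction energy less the isopropoxy member's, is itself a reaction energy: that of a formal exchange, the 4-cyanophenyl member's reaction run forwards and the isopropoxy member's run backwards.

The shifts from the gas phase to the conductor-like model of toluene are +0.8 kcal/mol (the isopropoxy member) and +0.9 kcal/mol (the 4-cyanophenyl member); that takes the difference from +2.2 kcal/mol to +2.3 kcal/mol: a change of 0.1 kcal/mol.

The count for this class covers 242 pairs built from 215 reactions: one reaction energy shifts by 0.5 kcal/mol and a pair's difference by 0.3 kcal/mol (median sizes); in eight pairs out of ten the difference changes by 0.6 kcal/mol at most; a lower member can be named in the gas phase in 153 pairs: in the conductor-like model of toluene the same member is lower in 146, the other in none, and the call is too close in 7; this pair is part of that count.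

For a pair of the class that was not counted, the difference in the gas phase serves as the estimate in the conductor-like model of toluene, to within 0.6 kcal/mol eight times out of ten; in 146 of the 153 ranked pairs the lower member stays the same; the 0.3 kcal/mol of a difference compares with 0.5 kcal/mol for a reaction energy on its own: larger, though not double; whether the continuum model is right in itself, these counts do not say.

Carried over unchanged, this pair's difference would be off by 0.1 kcal/mol, within the 0.6 kcal/mol allowed; the isopropoxy member stays the lower member, in the gas phase and in the conductor-like model of toluene.

How often such an estimate holds was counted on some computed cases of the class; for further cases it may hold less often.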